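`O=c1o[cH:3][c:7](C(F)(F)F)[cH:6][cH:8]1.CCOC(=O)[C:1]#[CH:4]`

How high is the barrier of this step, when one saddle point can be quoted as several different numbers?

Let's begin with the drawing. The trifluoromethyl group sits on C7 of the ring, the ring oxygen on C3 and the ring carbonyl carbon on C8, while the ester group sits on C1 of the alkyne and a hydrogen on C4. The step as drawn is `O=c1o[cH:3][c:7](C(F)(F)F)[cH:6][cH:8]1.CCOC(=O)[C:1]#[CH:4]>>CCOC(=O)[C:1]1=[CH:4][C@H:8]2C(=O)O[C@@H:3]1[C:7](C(F)(F)F)=[CH:6]2`.

The step drawn here, read from left to right, is a Diels-Alder reaction of a 2-pyrone with an alkyne.

The new bonds are C8-C4 and C3-C1. C8-C6 drops to a single bond, C7-C3 drops to a single bond, C1-C4 drops from a triple to a double bond, and C6-C7 rises to a double bond.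

What should such a step cost? The forecaster judged both partners to be electron-poor. It reasoned that the frontier orbital interaction would be weak and that the barrier should sit above that of a well-polarised pair. The forecaster expected the ring to surrender a stabilisation of its own and the alkyne to bend at both carbons. The forecaster thought that the unsubstituted termini would ease the approach. For the overall energy, trading two pi bonds for two sigma bonds should pay strongly. The forecaster expected the lost ring stabilisation to take part of that back, so the step should be clearly downhill yet less so than a simple diene-plus-alkene case.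

Now for the numbers. Barriers are counted from the separated molecules; unless something else is named they are given in electronic energy, in the gas phase, at ωB97M-V/def2-TZVP//B3LYP-D3(BJ)/def2-SVP. The calculation finds a barrier in electronic energy above the separated molecules at ωB97M-V/def2-TZVP//B3LYP-D3(BJ)/def2-SVP in the gas phase that comes to 19.6 kcal/mol. The blind forecast of 27.0 kcal/mol for the barrier in electronic energy above the separated molecules at ωB97M-V/def2-TZVP//B3LYP-D3(BJ)/def2-SVP in the gas phase lies 7.4 kcal/mol over the calculated value.

Now change the kind of energy. With zero-point energy included, the step shows a barrier in electronic energy with zero-point energy above the separated molecules at ωB97M-V/def2-TZVP//B3LYP-D3(BJ)/def2-SVP in the gas phase that comes to 20.4 kcal/mol. Next comes a barrier in enthalpy above the separated molecules at ωB97M-V/def2-TZVP//B3LYP-D3(BJ)/def2-SVP in the gas phase that comes to 20.0 kcal/mol. The free energy gives a barrier in free energy (harmonic, 1 atm) above the separated molecules at ωB97M-V/def2-TZVP//B3LYP-D3(BJ)/def2-SVP in the gas phase that comes to 33.6 kcal/mol. Treating the low modes after Grimme brings a barrier in free energy (low modes after Grimme, 1 atm) above the separated molecules at ωB97M-V/def2-TZVP//B3LYP-D3(BJ)/def2-SVP in the gas phase that comes to 34.6 kcal/mol.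

The standard state of a free energy for dissolved molecules is the reference concentration, an amount per volume, at which each species is counted. On that footing the step shows a barrier in free energy (low modes after Grimme, 1 M) above the separated molecules at ωB97M-V/def2-TZVP//B3LYP-D3(BJ)/def2-SVP in the gas phase that comes to 32.8 kcal/mol.

Now keep the geometries and change the level. On the geometries optimised at B3LYP-D3(BJ)/def2-SVP, the saddle point's and those of the minima on both sides, the barrier in electronic energy above the separated molecules in the gas phase comes to 14.6 kcal/mol at B3LYP-D3(BJ)/def2-SVP, 18.3 kcal/mol at M06-2X/6-311+G(d,p), 15.6 kcal/mol at PBE0-D3(BJ)/def2-TZVP, 20.8 kcal/mol at ωB97X-D/6-311+G(d,p) and 19.6 kcal/mol at ωB97M-V/def2-TZVP.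

A continuum solvent comes last. Going from the gas phase to the SMD (solvation model based on density) continuum model of acetonitrile at B3LYP-D3(BJ)/def2-SVP, in electronic energy, moves the barrier, counted from the separated molecules, by 0.0 kcal/mol, which counts as about the same.

The path ends with a reaction energy in electronic energy between the minima at the two ends of the path at ωB97M-V/def2-TZVP//B3LYP-D3(BJ)/def2-SVP in the gas phase that comes to -40.6 kcal/mol. The blind forecast of -22.0 kcal/mol for the reaction energy in electronic energy between the separate, relaxed molecules of the two sides at ωB97M-V/def2-TZVP//B3LYP-D3(BJ)/def2-SVP in the gas phase lies 25.0 kcal/mol over the calculated value.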